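Which new bond has come further at the saddle point, the one from boron to the carbonyl oxygen or the one between the two carbons? The step as drawn is `COC(OC)[C:5](=[CH2:7])[O:6][B:2](C)C.[CH2:4]=[O:9]>>COC(OC)[C:5]([CH2:7][CH2:4][O:9][B:2](C)C)=[O:6]`. As drawn, from left to right, this step is an aldol addition of a boron enolate to an aldehyde over a ring of six in which boron passes from the enolate's oxygen to the aldehyde's. Partner A is `[CH2:7]=[C:5]([O:6][B:2](C)C)C(OC)OC`, which bears B2, C5, O6 and C7, and partner B is `[CH2:4]=[O:9]`, which bears C4 and O9.

Start with the drawing. In partner A, C5 carries O6, the double bond to C7 and a carbon with two methoxy groups. B2 carries two methyl groups besides O6, and C7 is a methylene end. In partner B, C4 has only hydrogens besides its double bond to O9. Two bonds form, C7-C4 and B2-O9, and O6-B2 breaks. In the same step C5-O6 rises to a double bond, while C7-C5 and O9-C4 each drop to a single bond.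

Which pairing of filled and empty orbitals has the narrower gap? In the calculation, the gap from the HOMO of partner B to the LUMO of partner A at B3LYP-D3(BJ)/def2-SVP, 7.4 eV, is larger than the gap from the HOMO of partner A to the LUMO of partner B at B3LYP-D3(BJ)/def2-SVP, 5.5 eV.

Now the saddle point, where the six reacting atoms form a chair. How long are the three bonds there? The optimised structure has lengths of 2.56 Å for C7-C4 and 1.66 Å for B2-O9 and 1.48 Å for O6-B2 at the transition state. For scale, the ends of the path carry an O6-B2 distance of 1.38 Å at the reactant end of the path and a C7-C4 distance of 1.52 Å at the product end of the path.

How far has each bond come? Charges are IAO charges and bond orders are Wiberg bond orders in the IAO basis, at B3LYP-D3(BJ)/def2-SVP. C7-C4 stands at 17% of its change in bond order at the transition state, and B2-O9 stands at 45% of its change in bond order. Meanwhile O6-B2 stands at 26% of its change in bond order. The three forming and breaking bonds have made 29% of their change in bond order on average, and the transition state is early. Between the two new bonds, at the transition state, B2-O9 is further along than C7-C4, because the bond order of B2-O9 at the transition state, 0.58, is larger than that of C7-C4, 0.17.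

What motion carries the system over the top? The saddle point has a single imaginary frequency of 106i cm-1. Within that mode, C7-C4 makes up 92% of the stretching of the three forming and breaking bonds in the imaginary mode, and B2-O9 makes up 7% of the stretching of the three forming and breaking bonds in the imaginary mode.

How high is the climb, and where does the step end? For the energies, what follows is free energy (low modes after Grimme, 1 atm) at ωB97M-V/def2-TZVP on geometries from B3LYP-D3(BJ)/def2-SVP in the gas phase, with each barrier counted from the separated molecules, wherever nothing else is named. Reaching the saddle point takes a barrier of 16.5 kcal/mol in free energy (low modes after Grimme, 1 atm) above the separated molecules at ωB97M-V/def2-TZVP//B3LYP-D3(BJ)/def2-SVP in the gas phase. The step closes with a -18.8 kcal/mol reaction energy in free energy (low modes after Grimme, 1 atm) between the separate, relaxed molecules of the two sides at ωB97M-V/def2-TZVP//B3LYP-D3(BJ)/def2-SVP in the gas phase.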